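Which bonds have to be made and broken in `[N-:7]=[N+:2]=[O:9].COc1cccc(C[C:6]#[CH:8])c1>>COc1cccc(C[c:6]2[o:9][n:2][n:7][cH:8]2)c1`, and how high is the barrier of that step?

As drawn, from left to right, this step is a 1,3-dipolar cycloaddition of nitrous oxide to an alkyne.

Two bonds have to be made, O9-C6 and N7-C8, and none has to break outright. Take the partners one at a time. Nitrous oxide is a chain of three atoms: N2 stands in the middle with a positive formal charge, double-bonded to both ends, and of these ends N7 carries a negative formal charge and O9 carries none. The alkyne has its triple bond between C6 and C8. C8 carries one hydrogen. C6 carries a methylene group, which links it to a benzene ring with a methoxy group meta to that methylene. The new O9-C6 bond joins the oxygen end of the chain to the carbon with the methylene, and the new N7-C8 bond joins the nitrogen end to the carbon with the hydrogen. A five-membered ring of O9, N2, N7, C8 and C6 closes. Drawn with alternating bonds, this ring has O9-N2 as a single bond and C6-C8 as a double bond. The product carries no formal charge on any atom.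

The geometries are those optimised in the gas phase, and a solvent model enters by single-point energies on them; all barriers rest on electronic energies from B3LYP-D3(BJ)/def2-SVP; every barrier is taken from the separated molecules. This step's barrier is 22.7 kcal/mol in the gas phase and 23.5 kcal/mol in a conductor-like polarizable continuum model of toluene; the shift with the change of medium is +0.8 kcal/mol. Taking the 99 counted steps of the class together, the shift of the barrier has +1.0 kcal/mol as its median and +0.8 kcal/mol to +1.3 kcal/mol as the span of eight in ten; this step is one of the counted; it lies at the lower edge of that span. Turning to a further step of this class, the estimate of the barrier in the conductor-like model of toluene is the value in the gas phase plus 1.0 kcal/mol; the margin on that is 0.3 kcal/mol (so far does the span reach from its median); that margin is on the change of medium alone. Taking this step as the case, 22.7 kcal/mol plus 1.0 kcal/mol is 23.7 kcal/mol; the calculation in the conductor-like model of toluene gives 23.5 kcal/mol; the gap, 0.2 kcal/mol, lies inside the margin; without the 1.0 kcal/mol of the rule the gap is 0.8 kcal/mol.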